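`FC(F)(F)[C:3]#[CH:7].C[S:2][OH:8]>>C[S@@:2]([C:3](C(F)(F)F)=[CH2:7])=[O:8]`

`Fc1c(F)c(F)c([C:3]#[CH:7])c(F)c1F.C[S:2][OH:8]>>C[S@:2]([C:3](c1c(F)c(F)c(F)c(F)c1F)=[CH2:7])=[O:8]`

The two reactions drawn here belong to one class: read from left to right, each is a syn addition of a sulfenic acid to an alkyne over five centres, giving the vinyl sulfoxide.

Both reactions start from the same sulfenic acid: sulfur S2 carries a methyl group and the oxygen O8, and O8 carries the hydrogen H8. Both alkynes are terminal. C7 is the end carbon, with its one hydrogen, and C3 is the inner carbon of the triple bond. In each reaction two bonds form and one breaks. Sulfur S2 joins C3, which makes the new C3-S2 bond. H8 comes off O8, where the O8-H8 bond breaks, and it goes to C7, where the C7-H8 bond forms. C7-C3 is drawn triple in the alkyne and double in the product, and S2-O8 is drawn single in the sulfenic acid and double in the product. The one group that differs sits directly on C3, an atom that gains a bond. In the trifluoromethyl member it is a carbon with three fluorines, bonded to C3. In the pentafluorophenyl member it is a six-membered benzene ring, with one ring carbon bonded to C3 and a fluorine on each of the other five. In each product, S2 is a sulfoxide sulfur holding its methyl group, O8 and C3. C3 keeps the varied group, and C7 is now a methylene end with two hydrogens, double-bonded to C3.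

The geometries come from B3LYP-D3(BJ)/def2-SVP for both levels; electronic energy and the gas phase hold for every barrier here; gaps of 1.0 kcal/mol or less are left uncalled; the zero of both barriers is the separated molecules.

The trifluoromethyl member's barrier stands at 7.6 kcal/mol and the pentafluorophenyl member's at 13.6 kcal/mol at M06-2X/def2-TZVP, a gap of 6.0 kcal/mol with the trifluoromethyl member as the lower.

At ωB97M-V/def2-TZVP, the trifluoromethyl member has a barrier of 7.6 kcal/mol and the pentafluorophenyl member one of 12.6 kcal/mol; between the two lies a gap of 5.0 kcal/mol, the trifluoromethyl member being the lower.

From M06-2X/def2-TZVP to ωB97M-V/def2-TZVP the trifluoromethyl member's barrier moves by 0.0 kcal/mol and the pentafluorophenyl member's by -1.0 kcal/mol; taken as the pentafluorophenyl member's barrier less the trifluoromethyl member's, the gap is +6.0 kcal/mol at M06-2X/def2-TZVP and +5.0 kcal/mol at ωB97M-V/def2-TZVP, a move of 1.0 kcal/mol.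

With 217 pairs of 172 reactions of this class counted, a barrier's move has a median size of 0.7 kcal/mol, a gap's move one of 0.2 kcal/mol, and eight of ten gaps move by no more than 0.4 kcal/mol; among the 104 pairs with a called gap at M06-2X/def2-TZVP the order is the same at ωB97M-V/def2-TZVP for 95, the other way round for none and too close to call for 9; the count holds this pair too.

When a further pair of the class is taken up, the estimate of the gap at ωB97M-V/def2-TZVP is the gap at M06-2X/def2-TZVP, to within 0.4 kcal/mol in eight cases of ten; a single barrier is another matter: its median move, 0.7 kcal/mol, is at least twice the gap's, 0.2 kcal/mol; the 0.4 kcal/mol comes from the spread of the gaps' moves and holds nothing of the error of either level.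

The gap of this pair moves by 1.0 kcal/mol, which lies beyond the 0.4 kcal/mol of eight in ten; the pair's order holds: the trifluoromethyl member has the lower barrier at M06-2X/def2-TZVP and at ωB97M-V/def2-TZVP.

How often such an estimate holds was counted on some computed cases of the class; for further cases it may hold less often.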